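In `Br[C:7](=[CH2:6])[CH:5]=[O:1]` a bromine atom is bonded to C7, and C7 also carries the methylene carbon C6 and the aldehyde carbon C5, which bears O1. In `CS[CH:2]=[CH2:9]` a methylthio group stands on C2, and C2 is joined to the methylene carbon C9. The product as drawn is `CS[C@@H:2]1[O:1][CH:5]=[C:7](Br)[CH2:6][CH2:9]1`, a six-membered ring made up of O1, C2, C9, C6, C7 and C5, with the bromine still on C7 and the methylthio group still on C2. The step drawn here, read from left to right, is a hetero-Diels-Alder reaction of a heterodiene with an alkene. Two bonds form, C6-C9 and O1-C2. C6-C7 drops to a single bond, C5-O1 drops to a single bond, and C9-C2 drops to a single bond, while C7-C5 rises to a double bond.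

How high is the barrier, and how much energy does the step release? The forecaster reasoned that the carbonyl and the bromine would pull electron density out of the enal. It reasoned that the methylthio group would push density onto C9. It judged that sulfur would activate the alkene less strongly than oxygen would, and that the bromine and the carbonyl should lower the barrier from that of a plain enal. The forecaster reasoned that turning two pi bonds into two new single bonds would release energy. It expected the lost carbonyl conjugation and the sulfide's stabilization of the product to temper that release, but was mistaken about the latter, since stabilizing the product would increase the release.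

To put numbers on these questions, unless the sentence names something else, read every energy as electronic energy at ωB97M-V/def2-TZVP on geometries from B3LYP-D3(BJ)/def2-SVP in the gas phase and every barrier as measured from the separated molecules. This step's numbers are for its exo transition state. For the saddle point of this step, the calculation yields a barrier that comes to 15.7 kcal/mol above the separated molecules, in electronic energy at ωB97M-V/def2-TZVP//B3LYP-D3(BJ)/def2-SVP in the gas phase. The blind forecast of 16.5 kcal/mol for the barrier in electronic energy above the separated molecules at ωB97M-V/def2-TZVP//B3LYP-D3(BJ)/def2-SVP in the gas phase lies 0.8 kcal/mol over the calculated value and counts as a hit.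

The same saddle point can also be quoted in other kinds of energy. Zero-point energy is the vibrational energy that a molecule keeps even in its lowest vibrational state. Adding this term gives a barrier that comes to 17.8 kcal/mol above the separated molecules, in electronic energy with zero-point energy at ωB97M-V/def2-TZVP//B3LYP-D3(BJ)/def2-SVP in the gas phase. Thermal terms enter next, and the calculation arrives at a barrier that comes to 17.0 kcal/mol above the separated molecules, in enthalpy at ωB97M-V/def2-TZVP//B3LYP-D3(BJ)/def2-SVP in the gas phase. The move to free energy brings a barrier that comes to 31.0 kcal/mol above the separated molecules, in free energy (harmonic, 1 atm) at ωB97M-V/def2-TZVP//B3LYP-D3(BJ)/def2-SVP in the gas phase. Another choice concerns the low vibrational modes, and here the figure is a barrier that comes to 31.3 kcal/mol above the separated molecules, in free energy (low modes after Grimme, 1 atm) at ωB97M-V/def2-TZVP//B3LYP-D3(BJ)/def2-SVP in the gas phase. The standard state is the last setting, and it gives a barrier that comes to 29.1 kcal/mol above the separated molecules, in free energy (harmonic, 1 M) at ωB97M-V/def2-TZVP//B3LYP-D3(BJ)/def2-SVP in the gas phase and a barrier that comes to 29.4 kcal/mol above the separated molecules, in free energy (low modes after Grimme, 1 M) at ωB97M-V/def2-TZVP//B3LYP-D3(BJ)/def2-SVP in the gas phase.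

The step leads on to the ring. The path closes with a -27.9 kcal/mol reaction energy between the minima at the two ends of the path, in electronic energy at B3LYP-D3(BJ)/def2-SVP in the gas phase. The same two minima show a -29.8 kcal/mol reaction energy between the minima at the two ends of the path, in electronic energy at ωB97M-V/def2-TZVP//B3LYP-D3(BJ)/def2-SVP in the gas phase. The free molecules show a -34.0 kcal/mol reaction energy between the separate, relaxed molecules of the two sides, in electronic energy at ωB97M-V/def2-TZVP//B3LYP-D3(BJ)/def2-SVP in the gas phase. The blind forecast of -26.0 kcal/mol for the reaction energy in electronic energy between the separate, relaxed molecules of the two sides at ωB97M-V/def2-TZVP//B3LYP-D3(BJ)/def2-SVP in the gas phase lies 8.0 kcal/mol over the calculated value.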